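For `C[Si](C)(C)C[C@@H:1]1[CH2:2][N:8](C)[C:3]1=O>>C[N:8]=[C:3]=O.C[Si](C)(C)C[CH:1]=[CH2:2]`, C1-C3 breaks, C2-N8 breaks, C1-C2 rises to a double bond and N8-C3 rises to a double bond. That is the whole bookkeeping, and any synthetic chemist can do it with a pencil on the drawn structures. No bond is made between atoms that were apart at the start: all four bonds in question already lie in the ring of the starting material.

That starting material, `C[N:8]1[CH2:2][C@@H:1](C[Si](C)(C)C)[C:3]1=O`, is a beta-lactam, a four-membered ring of C1, C2, N8 and C3. C3 is the carbonyl carbon. N8 is the amide nitrogen and carries a methyl group. C2 is a ring methylene. C1 carries one hydrogen and a methylene bearing the trimethylsilyl group, and it is the one stereocentre as drawn.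

Walk round the ring and the pattern is easy to see. The two bonds that break, C1-C3 and C2-N8, are opposite sides of the ring, and the other two sides, C1-C2 and N8-C3, are the ones that end up double. One fragment keeps N8 and C3, with the methyl group and the carbonyl oxygen, and that is methyl isocyanate, `CN=C=O`. The other fragment keeps C1 and C2 with the silylmethyl arm, and that is allyltrimethylsilane, `[CH2:2]=[CH:1]C[Si](C)(C)C`. In that alkene C2 is the terminal methylene, C1 is the inner alkene carbon, and the stereocentre at C1 is gone. No bond to silicon changes. All the structures as drawn are neutral, with no formal charges. One ring goes in and two open-chain molecules come out.

So how high is the saddle point between the ring and the two fragments?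

No structure was relaxed in a solvent: each number there rests on single points at the gas-phase geometries and is set against the gas phase; energies are electronic, at B3LYP-D3(BJ)/def2-SVP, the barrier counted from the minimum at the reactant end of the path; 0.5 kcal/mol or less counts as about the same. The calculation gives this ring opening a barrier of 58.0 kcal/mol in the gas phase. The carbonyl oxygen stays on C3 in the drawn reactant and in the drawn product. In acetonitrile the conductor-like model raises the barrier by 1.1 kcal/mol and SMD raises it by 1.1 kcal/mol. In toluene the conductor-like model raises the barrier by 0.6 kcal/mol and SMD raises it by 1.0 kcal/mol. The methyl group stays on N8 in both drawn structures. Acetonitrile and toluene leave the barrier about where the other does, 0.5 kcal/mol apart, both in the conductor-like model. Charges are IAO charges. The labelled atoms are the ring atoms as drawn, C1, C2, N8 and C3, and at them C1-C3 and C2-N8 break while C1-C2 and N8-C3 rise to double bonds. The labelled atoms bear 0.26 e more charge, whatever its sign, at the transition state than at the reactant end of the path. In every 100 steps computed alike whose labelled atoms bear over 0.10 e more charge, signs aside, at the transition state, acetonitrile in the conductor-like model lowers the barrier in 71, raises it in 9 and leaves it about the same in 20: this step belongs to the 9 with the higher barrier; in SMD acetonitrile raises this step's barrier.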